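`CO/[CH:4]=[CH:1]/[CH:7]=[CH2:9].O=C/[CH:8]=[CH:6]/C(F)(F)F`

At the saddle point the reacting atoms C4, C1, C7, C9, C8 and C6 form a ring of six atoms, and every bond that changes in this cycloaddition lies on it. The diene `CO/[CH:4]=[CH:1]/[CH:7]=[CH2:9]` carries a methoxy group on C4 and ends in the methylene carbon C9. The alkene partner `O=C/[CH:8]=[CH:6]/C(F)(F)F` carries the aldehyde group on C8 and the trifluoromethyl group on C6. In the step, C9-C8 forms and C4-C6 forms. Within the diene, C9-C7 drops to a single bond and C1-C4 drops to a single bond, while C7-C1 rises to a double bond. In the alkene partner, C8-C6 drops to a single bond. The product is the cyclohexene `CO[C@@H]1C=CC[C@@H](C=O)[C@@H]1C(F)(F)F`, with the methoxy, trifluoromethyl and aldehyde groups on three neighbouring ring carbons. The diene reacts in its s-cis form, and the transition state located is the exo one.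

The saddle point and the minima on both sides were optimised at B3LYP-D3(BJ)/def2-SVP in the gas phase; the other two levels considered are single points on those structures. Two questions are open for this case. How high is the barrier at each level? By how much does each of the other levels differ from the level of the geometries?

As to conventions, energies are given in electronic energy at B3LYP-D3(BJ)/def2-SVP in the gas phase, unless something else is named, and a barrier is counted from the separated molecules. For the barrier itself, keeping the structures of the saddle point and of the minima on both sides as B3LYP-D3(BJ)/def2-SVP gave them, the barrier in electronic energy above the separated molecules in the gas phase is 7.7 kcal/mol at B3LYP-D3(BJ)/def2-SVP, 19.3 kcal/mol at B3LYP/def2-SVP and 15.1 kcal/mol at ωB97X-D/6-311+G(d,p).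

The reaction energies form a separate set. The geometries' own treatment yields a reaction energy of -41.2 kcal/mol in electronic energy between the separate, relaxed molecules of the two sides at B3LYP-D3(BJ)/def2-SVP in the gas phase. The single points on the same structures then deliver a reaction energy of -30.6 kcal/mol in electronic energy between the separate, relaxed molecules of the two sides at B3LYP/def2-SVP//B3LYP-D3(BJ)/def2-SVP in the gas phase. The remaining entry is a reaction energy of -42.2 kcal/mol in electronic energy between the separate, relaxed molecules of the two sides at ωB97X-D/6-311+G(d,p)//B3LYP-D3(BJ)/def2-SVP in the gas phase.

What remains is the size of each shift in the barrier against the level of the geometries, taken in the same order of levels. For the first comparison, in electronic energy in the gas phase, the change from B3LYP-D3(BJ)/def2-SVP to B3LYP/def2-SVP//B3LYP-D3(BJ)/def2-SVP raises the barrier, counted from the separated molecules, by 11.5 kcal/mol. For the second, in electronic energy in the gas phase, the change from B3LYP-D3(BJ)/def2-SVP to ωB97X-D/6-311+G(d,p)//B3LYP-D3(BJ)/def2-SVP raises the barrier, counted from the separated molecules, by 7.4 kcal/mol.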